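Let us write the step on the board: `C[C:7]([CH3:8])(C)[O:4][C:9](N1CCCn2nnc(C(c3ccccc3)=O)c21)=[O:6]>>[C:7](C)(=[CH2:8])C.[C:9](=[O:4])([OH:6])N1c2n(nnc2C(c2ccccc2)=O)CCC1`. The drawing shows a loss of isobutene from a tert-butyl carbamate.

At first sight the forecaster pictured one concerted event in which O6 would pull H8 off C8 with C7-O4 breaking at the same time. The forecaster reasoned that entropy and the stability of the alkene would be the main driving force in the gas phase. It expected a strongly polarized transition state with C7-O4 stretched well ahead of the hydrogen transfer. The forecaster pictured a tertiary cation-like fragment paired with a carbamate-like anion. It reasoned that the two methyl groups on C7 should stabilize the positive charge.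

Then the forecaster turned to the ring. It thought that the electron-poor triazole with its benzoyl group should make O6 a little less basic. It reasoned that the same ring should help the departing carbamate hold negative charge. These two effects should largely offset one another, with perhaps a small net lowering compared with a simple dialkyl carbamate. The forecaster thought that the free energy should gain slightly from the looser fragment, and that the cyclic arrangement would freeze some rotations. From these effects the forecaster inferred a value for the barrier.

For the geometry the forecaster pictured H8 in flight near the midpoint between C8 and O6. It reasoned that an acidified methyl group and a quite negative oxygen should leave the proton substantially transferred. It expected a stretched C8-H8 with O6-H8 similar or slightly longer, because the hydrogen transfer should be less advanced than the heavy-atom cleavage.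

Before the numbers, we read the drawing once more. C7 is the central carbon of the tert-butyl group, C8 is one of its methyl carbons, and O4 joins C7 to C9. C9 carries the carbonyl oxygen O6 and the ring nitrogen. In the products C7 and C8 share a double bond, the former H8 sits on O6, and O4 is the carbonyl oxygen of the new acid.

OrbMol v2 (a neural network potential) provided both energies and geometries. The potential imitates ωB97M-V with def2-TZVPD. The electronic energies were corrected by a small network taught on like steps at the potential's target DFT level. We agree on one convention: gas-phase free energy (low modes after Grimme, 298 K, 1 atm) is meant, measured from the starting minimum.

How high is the climb? The step comes out with an activation barrier of 34.5 kcal/mol, and the blind guess of 35.0 kcal/mol for the barrier came out 0.5 kcal/mol too high. For the overall balance we write down a 10.8 kcal/mol reaction energy between the minima at either end, where the products lie together as one complex. One initial conformer lies behind the barrier.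

Now we look at the bonds themselves. Bond orders are Wiberg's, computed with GFN2-xTB. The two breaking bonds show C7-O4 with a bond order of 0.14 at the saddle point and C8-H8 with a bond order of 0.55. The forming bond has O6-H8 with a bond order of 0.26. Around them the heavy atoms give C9-O6 with a bond order of 1.36, O4-C9 with a bond order of 1.48 and C7-C8 with a bond order of 1.37.

On to the distances, beginning with the bond to the tert-butyl carbon. We write C7-O4 measuring 1.47 Å in the path's first minimum. Next to it goes C7-O4 measuring 2.29 Å in the transition state.

The carbon side of H8 comes next, with C8-H8 at 1.09 Å at the reactant end. Beside it stands C8-H8 measuring 1.24 Å at the transition state, and the forecast of 1.30 Å for C8-H8 turned out 0.06 Å too long.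

That leaves the oxygen side of H8. The product has O6-H8 of length 0.98 Å at the product end. On the board we add O6-H8 measuring 1.44 Å in the transition structure. The guess of 1.33 Å for O6-H8 came out 0.11 Å too short. The thermal terms come from the uncorrected potential.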